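I read the drawing: `C=C[N:9]=[N+:8]=[N-:7].CC(C)O[CH:5]=[C:2](C)C>>C=C[N:9]1[N:8]=[N:7][C:2](C)(C)[C@H:5]1OC(C)C`. The left partner is a chain of three nitrogens. N9 carries a vinyl group. N8 in the middle has the formal positive charge. N7 at the chain's end has the formal negative charge. The right partner has one carbon-carbon double bond, C5 to C2. C5 carries one hydrogen and the oxygen of an isopropoxy group. C2 carries two methyl groups and no hydrogen.

As drawn, from left to right, this step is a 1,3-dipolar cycloaddition of an azide to an alkene.

I compare the two sides. Two bonds form: N9-C5 and N7-C2. The drawn product has a ring of five atoms: N9, N8, N7, C2 and C5. C5-C2 drops to a single bond. N9-N8 drops to a single bond. The vinyl group stays on N9, the isopropoxy group stays on C5, and both methyl groups stay on C2. So N9 binds the carbon with the oxygen, and N7 binds the carbon with the two methyl groups.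

Two things stay open for me: the place of the transition state and the order of the two new bonds. I fix my terms now. Unless something else is named, an energy here is an electronic energy at B3LYP-D3(BJ)/def2-SVP in the gas phase and a barrier is counted from the complex of the two partners. By bond order is meant the Wiberg bond order in the IAO basis, by charge the IAO charge.

I go to the path and look at N9-C5 and N7-C2. At 2% of the stretch of the path in which the bonds change, the electronic energy at B3LYP-D3(BJ)/def2-SVP in the gas phase is 10.7 kcal/mol above the complex of the two partners, with N9-C5 at 2.61 Å (bond order 0.05), N7-C2 at 2.53 Å (0.07).

Where does the transition state lie? Early or late is judged here by the bond orders: on average the two forming bonds have come 34% of their way at the transition state (early under 40%, late over 60%), which makes it early; the place on the way, in per cent of the stretch, is a second measure. The climb to the transition state comes out as a barrier of 17.3 kcal/mol in electronic energy above the complex of the two partners at B3LYP-D3(BJ)/def2-SVP in the gas phase. Beside it stands a barrier of 23.2 kcal/mol in electronic energy above the complex of the two partners at ωB97M-V/def2-TZVP//B3LYP-D3(BJ)/def2-SVP in the gas phase.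

Do N9-C5 and N7-C2 change together, or one after the other? Along the path N7-C2 changes before N9-C5. The path runs in one stage. Bond by bond, N7-C2 has made half of its change by 41% of the stretch of the path in which the bonds change, and N9-C5 has made half of its change by 63% of that stretch. For the saddle point itself I hold N9-C5 against N7-C2. At the transition state, N9-C5 is less advanced than N7-C2.

I check N9-C5 and N7-C2 once more. At 49% of the stretch of the path in which the bonds change, the electronic energy at B3LYP-D3(BJ)/def2-SVP in the gas phase is 15.5 kcal/mol above the complex of the two partners, with N9-C5 at 2.21 Å (bond order 0.34), N7-C2 at 1.84 Å (0.61). The path goes on beyond the point at 49% of that stretch: the energy there is still 38.4 kcal/mol above the minimum at the product end of the path. In the calculation the step has a reaction energy that comes to -22.9 kcal/mol in electronic energy between the minima at the two ends of the path at B3LYP-D3(BJ)/def2-SVP in the gas phase.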